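`Fc1cc(F)cc([C:9]2(c3cc(F)cc(F)c3)[N:5]=[N:6][CH2:8][S:7]2)c1`

Reacting atoms first. C9 carries two difluorophenyl rings, each with its two fluorines meta to the ring carbon attached to C9, and C9 has no hydrogen. C8 is a plain methylene with two hydrogens. S7, N5 and N6 carry no substituents at all. The four fluorines stand on the aryl rings, none of them on a reacting atom. The whole reaction, labelled: `Fc1cc(F)cc([C:9]2(c3cc(F)cc(F)c3)[N:5]=[N:6][CH2:8][S:7]2)c1>>Fc1cc(F)cc([C-:9](c2cc(F)cc(F)c2)[S+:7]=[CH2:8])c1.[N:5]#[N:6]`. The step drawn here, read from left to right, is a loss of dinitrogen from a 2,5-dihydro-1,3,4-thiadiazole to a reactive thiocarbonyl ylide, which goes on to a thiirane in the Barton-Kellogg olefination. The central ring of the reactant is five-membered: C9, N5, N6, C8, S7, closing back on C9, with one double bond in it, between N5 and N6. Two bonds break in this step: C8-N6 and N5-C9. Each of them ties a ring carbon to a nitrogen, and with both gone N5 and N6 leave as one molecule, in which N6-N5 is drawn as a triple bond. On the other product, C8-S7 rises to a double bond, and C8 is now a terminal methylene. The ring is gone: what remains is an open chain of C8, S7 and C9, with S7 at its centre. S7 now bears a formal positive charge, and C9 a formal negative charge alongside its two aryl rings.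
Both barriers start from the reactant at its lowest located minimum; B3LYP-D3(BJ)/def2-SVP, gas phase, is the level of geometries, harmonic frequencies and energies alike; in this class one molecule passes through the saddle point. A barrier with zero-point energy is the electronic barrier plus the change in the energy that vibrations retain at absolute zero. With zero-point energy the barrier of this step reads 17.2 kcal/mol, in electronic energy 19.6 kcal/mol: they differ by the correction, -2.4 kcal/mol. 36 steps counted for the class: a median correction of -2.5 kcal/mol, four in five between -2.8 kcal/mol and -2.3 kcal/mol; this step's correction lies inside that range. Take 2.5 kcal/mol off a further step's electronic barrier to estimate its barrier with zero-point energy; of the class's counted steps at least four in five lay within the margin, 0.3 kcal/mol. Tried on this step: 19.6 kcal/mol with 2.5 kcal/mol taken off comes to 17.1 kcal/mol; the calculation gives 17.2 kcal/mol: 0.1 kcal/mol off, inside the margin.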